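Let us look at what is drawn, `COC(=O)[C:1]1=[C:5](C(F)F)[CH2:2][C:6](=O)[O:3][CH2:9]1>>COC(=O)[C:1]([C:5](C(F)F)=[CH2:2])=[CH2:9].O=[C:6]=[O:3]`: the ester group sits on C1, the difluoromethyl group sits on C5, and a double bond joins C1 and C5. The ring as drawn has six atoms. C2 is a methylene carbon next to C5, C9 is a methylene carbon next to C1, and C6 is the carbonyl carbon bonded to O3. Reading across the arrow, C2-C6 breaks and C9-O3 breaks. C2-C5 rises to a double bond, C1-C9 rises to a double bond, O3-C6 rises to a double bond, and C5-C1 drops to a single bond.

The step drawn here, read from left to right, is a retro-hetero-Diels-Alder loss of carbon dioxide from a 3,6-dihydro-2-pyranone to a diene.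

What should we look for from the structures alone? The forecaster reasoned that neither group takes a direct part in the step. It thought the ester group might ease the change at C9 slightly. It expected the difluoromethyl group to raise the barrier by a small amount. The forecaster judged the step to be an unassisted thermal loss of carbon dioxide, and it expected a barrier somewhat beneath that of an all-carbon counterpart because very stable carbon dioxide is forming. The forecaster reasoned that a carbon-carbon bond and an ester carbon-oxygen bond are exchanged for a new pi bond in a conjugated diene and the strong second pi bond of carbon dioxide. It expected the reaction to release energy on that account.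

Now we want a number, and we begin with its terms: unless something else is named, an energy here is an electronic energy at ωB97M-V/def2-TZVP on geometries from B3LYP-D3(BJ)/def2-SVP in the gas phase, and a barrier is counted from the reactant at its lowest located minimum. For the saddle point of this step the calculation gives a barrier in electronic energy above the reactant at its lowest located minimum at ωB97M-V/def2-TZVP//B3LYP-D3(BJ)/def2-SVP in the gas phase that comes to 47.6 kcal/mol. On that height, the blind forecast of 41.0 kcal/mol for the barrier in electronic energy above the reactant at its lowest located minimum at ωB97M-V/def2-TZVP//B3LYP-D3(BJ)/def2-SVP in the gas phase was 6.6 kcal/mol too low.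

Let us walk through the kinds of energy, starting from that bare electronic value. Zero-point energy comes in with a barrier in electronic energy with zero-point energy above the reactant at its lowest located minimum at ωB97M-V/def2-TZVP//B3LYP-D3(BJ)/def2-SVP in the gas phase that comes to 45.1 kcal/mol. Enthalpy brings us to a barrier in enthalpy above the reactant at its lowest located minimum at ωB97M-V/def2-TZVP//B3LYP-D3(BJ)/def2-SVP in the gas phase that comes to 45.2 kcal/mol. The step to free energy gives a barrier in free energy (harmonic, 1 atm) above the reactant at its lowest located minimum at ωB97M-V/def2-TZVP//B3LYP-D3(BJ)/def2-SVP in the gas phase that comes to 45.5 kcal/mol.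

The treatment of low modes after Grimme places each vibration's entropy between that of a harmonic oscillator and that of a free rotor, the softer vibration standing closer to the rotor, while zero-point energy and enthalpy stay harmonic. With that treatment we write a barrier in free energy (low modes after Grimme, 1 atm) above the reactant at its lowest located minimum at ωB97M-V/def2-TZVP//B3LYP-D3(BJ)/def2-SVP in the gas phase that comes to 45.3 kcal/mol. We change the standard state next, and the harmonic treatment leaves us with a barrier in free energy (harmonic, 1 M) above the reactant at its lowest located minimum at ωB97M-V/def2-TZVP//B3LYP-D3(BJ)/def2-SVP in the gas phase that comes to 45.5 kcal/mol. The low modes after Grimme, at that same standard state, give a barrier in free energy (low modes after Grimme, 1 M) above the reactant at its lowest located minimum at ωB97M-V/def2-TZVP//B3LYP-D3(BJ)/def2-SVP in the gas phase that comes to 45.3 kcal/mol.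

Now we keep the geometries and change the method. The barrier in electronic energy above the reactant at its lowest located minimum in the gas phase, always with the saddle point and the minima on both sides as optimised at B3LYP-D3(BJ)/def2-SVP, comes to 42.6 kcal/mol at B3LYP-D3(BJ)/def2-SVP, 48.5 kcal/mol at M06-2X/def2-TZVP, 48.0 kcal/mol at PBE0-D3(BJ)/def2-SVP, 50.5 kcal/mol at ωB97X-D/def2-SVP and 47.6 kcal/mol at ωB97M-V/def2-TZVP. We set each one against the geometry's own level in turn. Going from B3LYP-D3(BJ)/def2-SVP to M06-2X/def2-TZVP//B3LYP-D3(BJ)/def2-SVP, in electronic energy in the gas phase, raises the barrier, counted from the reactant at its lowest located minimum, by 5.9 kcal/mol. Likewise, going from B3LYP-D3(BJ)/def2-SVP to PBE0-D3(BJ)/def2-SVP//B3LYP-D3(BJ)/def2-SVP, in electronic energy in the gas phase, raises the barrier, counted from the reactant at its lowest located minimum, by 5.4 kcal/mol. For the third comparison, going from B3LYP-D3(BJ)/def2-SVP to ωB97X-D/def2-SVP//B3LYP-D3(BJ)/def2-SVP, in electronic energy in the gas phase, raises the barrier, counted from the reactant at its lowest located minimum, by 7.9 kcal/mol.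

Where does the step lead? The path ends with a reaction energy of -0.8 kcal/mol in electronic energy between the minima at the two ends of the path at ωB97M-V/def2-TZVP//B3LYP-D3(BJ)/def2-SVP in the gas phase. The geometry's own level gives a reaction energy of -0.4 kcal/mol in electronic energy between the minima at the two ends of the path at B3LYP-D3(BJ)/def2-SVP in the gas phase. We also write down a reaction energy of 2.2 kcal/mol in electronic energy between the separate, relaxed molecules of the two sides at ωB97M-V/def2-TZVP//B3LYP-D3(BJ)/def2-SVP in the gas phase. The blind forecast of -12.0 kcal/mol for the reaction energy in electronic energy between the separate, relaxed molecules of the two sides at ωB97M-V/def2-TZVP//B3LYP-D3(BJ)/def2-SVP in the gas phase was 14.2 kcal/mol too low.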